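Start with the bonds that have to be made and broken in `Fc1ccc(/[CH:8]=[S+:7]/[O-:6])cc1.CS[CH:3]=[CH2:1]>>CS[C@@H:3]1[C@@H:8](c2ccc(F)cc2)[S:7][O:6][CH2:1]1`. Two bonds have to form: C8-C3 and O6-C1. And which are broken? As drawn, no pair of atoms comes apart: C8-S7 drops to a single bond, and C3-C1 drops to a single bond, so each of those pairs stays joined.

What do you have in the two partners? In the first, C8 carries one hydrogen and a phenyl ring with fluorine para to C8, and it is doubly bonded to S7. S7 bears a formal plus charge, and O6, singly bonded to S7, bears a formal minus charge. In the second, C3 and C1 share a carbon-carbon double bond. C3 carries one hydrogen and a methylthio group, and C1 is a methylene end.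

Which end goes where? C8 joins C3, the carbon that bears the methylthio group, and O6 joins the methylene end, C1. Now count along the new ring in the product: C3, C8, S7, O6, C1, and back to C3. That is a ring of five atoms: the chain C8, S7, O6 supplies three and C3 and C1 supply two. The fluorophenyl group on C8 and the methylthio group on C3 stand on neighbouring ring atoms, and both carbons are stereocentres as drawn. What of the formal charges? In the product S7 and O6 bear none: S7 is bonded to C8 and O6, and O6 is bonded to S7 and C1.

At the saddle point of this step the reacting atoms form a ring of five atoms, and its shape is exo. How high does the step reach?

Energies are electronic, at B3LYP-D3(BJ)/def2-SVP; the barrier is counted from the complex of the two partners; each number in a solvent rests on single points at the gas-phase geometries and is set against the gas phase; 0.5 kcal/mol or less counts as about the same. The calculation finds a barrier of 20.2 kcal/mol in the gas phase for this step. The conductor-like model raises the barrier by 1.0 kcal/mol in acetonitrile and raises it by 0.6 kcal/mol in toluene. SMD raises the barrier by 0.2 kcal/mol in acetonitrile and lowers it by 0.1 kcal/mol in toluene: both count as about the same as in the gas phase. The two continuum models part most for acetonitrile: SMD gives a barrier 0.8 kcal/mol lower than the conductor-like model. Charges are IAO charges. The labelled atoms are C8, the carbon bearing the fluorophenyl group, S7 and O6, the sulfur and oxygen joined to it, and C3 and C1, the carbons of the vinyl unit; at them C8-C3 and O6-C1 form, C8-S7 and C3-C1 drop to single bonds, and O6-S7 is drawn single on both sides. Signs aside, the labelled atoms bear 0.61 e less charge at the transition state than at the reactant end of the path. Take 100 steps computed alike whose labelled atoms bear over 0.10 e less charge, signs aside, at the transition state: acetonitrile in the conductor-like model lowers the barrier in 31 of them, leaves it about the same in 35 and raises it in 34; this step is among the 34 with the higher barrier; in SMD acetonitrile leaves this step's barrier about the same. Oxidised sulfur needs a larger basis than def2-SVP. B3LYP-D3(BJ)/def2-SVP puts this step's gas-phase barrier too low: on the same geometries ωB97M-V/def2-TZVP gives 28.0 kcal/mol.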